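In `C[O:3][C:8](=[O:9])/[C:4](N)=[CH:5]\C` the carbonyl carbon C8 carries the methoxy oxygen O3 and the carbonyl oxygen O9, and it is bonded to the alkene carbon C4. C4 bears an amino group and is double-bonded to C5, which holds one hydrogen and one methyl group. The methoxy oxygen is thus separated from C5 by the two carbons C8 and C4. The product `C[O:3][CH:5](C)[C:4](N)=[C:8]=[O:9]` has the methoxy group on C5 and a cumulated unit C4, C8, O9 in place of the ester. Reading one structure against the other gives the list of changes. O3-C8 breaks, and C5-O3 forms. C5-C4 drops to a single bond, and C4-C8 rises to a double bond. The methyl group on O3, the amino group on C4 and the methyl group on C5 stay where they are. At the saddle point the atoms O3, C8, C4 and C5 form a four-membered ring, and O9 lies outside it, attached to C8. The step is a shift of the methoxy group from C8 to C5 within one molecule.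

The saddle point and the minima on both sides of it were optimised at B3LYP-D3(BJ)/def2-SVP; each other level enters as a single point on those geometries. How high is the barrier for this migration, and how does its value depend on the level named with it? One convention applies throughout: what follows is electronic energy at B3LYP-D3(BJ)/def2-SVP in the gas phase wherever nothing else is named, with each barrier counted from the minimum at the reactant end of the path.

The shifts come before the barriers. The level closest in name to that of the geometries omits only the dispersion correction, and at B3LYP-D3(BJ)/def2-SVP, in electronic energy, the D3(BJ) dispersion term moves the barrier, counted from the minimum at the reactant end of the path, by 0.6 kcal/mol, which counts as about the same. The next level has another name throughout: in electronic energy in the gas phase, the change from B3LYP-D3(BJ)/def2-SVP to M06-2X/def2-TZVP//B3LYP-D3(BJ)/def2-SVP raises the barrier, counted from the minimum at the reactant end of the path, by 3.3 kcal/mol. For the remaining level, in electronic energy in the gas phase, the change from B3LYP-D3(BJ)/def2-SVP to ωB97M-V/def2-TZVP//B3LYP-D3(BJ)/def2-SVP moves the barrier, counted from the minimum at the reactant end of the path, by 0.2 kcal/mol, which counts as about the same.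

The barriers themselves are taken in the same order. For the migration of the methoxy group the calculation gives a 67.8 kcal/mol barrier in electronic energy above the minimum at the reactant end of the path at B3LYP-D3(BJ)/def2-SVP in the gas phase. The single point that omits the dispersion term yields a 68.5 kcal/mol barrier in electronic energy above the minimum at the reactant end of the path at B3LYP/def2-SVP//B3LYP-D3(BJ)/def2-SVP in the gas phase. Next comes a 71.1 kcal/mol barrier in electronic energy above the minimum at the reactant end of the path at M06-2X/def2-TZVP//B3LYP-D3(BJ)/def2-SVP in the gas phase. The series closes with a 68.0 kcal/mol barrier in electronic energy above the minimum at the reactant end of the path at ωB97M-V/def2-TZVP//B3LYP-D3(BJ)/def2-SVP in the gas phase.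

What separates the two minima in energy? The computed answer at the geometries' own level is a reaction energy of 35.9 kcal/mol in electronic energy between the minima at the two ends of the path at B3LYP-D3(BJ)/def2-SVP in the gas phase. The single points, in the order used above, begin with a reaction energy of 36.8 kcal/mol in electronic energy between the minima at the two ends of the path at B3LYP/def2-SVP//B3LYP-D3(BJ)/def2-SVP in the gas phase. Then stands a reaction energy of 33.1 kcal/mol in electronic energy between the minima at the two ends of the path at M06-2X/def2-TZVP//B3LYP-D3(BJ)/def2-SVP in the gas phase. The remaining value is a reaction energy of 33.4 kcal/mol in electronic energy between the minima at the two ends of the path at ωB97M-V/def2-TZVP//B3LYP-D3(BJ)/def2-SVP in the gas phase.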